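A: What lay in view was the drawing alone: `O[CH2:6][O:9][CH2:1][OH:5]>>[O:9]=[CH2:1].O[CH2:6][OH:5]`. The forecaster saw those structures and the list of bonds that change. It saw no number of the calculation, neither an energy nor a length.

B: Read the drawing for me, atom by atom.

A: The chain in `O[CH2:6][O:9][CH2:1][OH:5]` has two carbons, C1 and C6, bridged by the ether oxygen O9. Each carbon carries a hydroxyl group, and the one on C1 is O5.

B: And which bonds have to change?

A: C6-O5 forms. C6-O9 and C1-O5 break, and C1-O9 rises to a double bond. The atoms C1, O5, C6 and O9 make up a ring of four atoms at the transition state. C1 and O9 leave as `C=O`, while C6 keeps its own hydroxyl group, takes on O5 and stands in `OCO`.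

B: So one bond is made and two are lost. What would someone with only this drawing make of the cost?

A: The forecaster reasoned that O5 would migrate across the ring in a shift coupled to a retro-addition. It judged that such a shift would be electronically disfavoured when concerted. It argued that the polarity of the carbon-oxygen bonds would soften this somewhat.

B: How did it get from there to an energy?

A: It reasoned that two strong carbon-oxygen bonds would have to stretch while only one formed. The forecaster concluded that this would be expensive in a four-membered arrangement. It guessed a barrier from that cost.

B: And the shape of the saddle point?

A: The forecaster assumed that the bond made and the bond lost would be of the same type. It expected the ring of four atoms to distribute the change evenly. So C6-O9 and C1-O5 should stretch to equal length. The forecaster reasoned that bond making and bond breaking would be balanced, so the transition state should sit centrally along the path.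

B: On to the calculation, then. How high is the barrier?

A: One convention comes with every energy here: energies are given in electronic energy at M06-2X/def2-TZVP//B3LYP-D3(BJ)/def2-SVP in the gas phase, unless something else is named, and a barrier is counted from the minimum at the reactant end of the path. In the calculation, the barrier in electronic energy above the minimum at the reactant end of the path in the gas phase, always with the saddle point and the minima on both sides as optimised at B3LYP-D3(BJ)/def2-SVP, comes to 74.2 kcal/mol at B3LYP-D3(BJ)/def2-SVP, 76.7 kcal/mol at ωB97M-V/def2-TZVP and 81.5 kcal/mol at M06-2X/def2-TZVP. The blind forecast of 42.0 kcal/mol for the barrier in electronic energy above the minimum at the reactant end of the path at M06-2X/def2-TZVP//B3LYP-D3(BJ)/def2-SVP in the gas phase came out 39.5 kcal/mol too low.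

B: What separates the two ends of the path?

A: The computed profile has a 16.8 kcal/mol reaction energy in electronic energy between the minima at the two ends of the path at M06-2X/def2-TZVP//B3LYP-D3(BJ)/def2-SVP in the gas phase.

B: Now the lengths, starting with C6-O9.

A: The optimised structures have C6-O9 at 1.42 Å at the reactant end of the path and C6-O9 at 2.37 Å at the transition state. The forecast of 1.95 Å for C6-O9 came out 0.42 Å too short.

B: And the other bond that breaks, C1-O5?

A: Here the geometries give C1-O5 at 1.41 Å at the reactant end of the path and C1-O5 at 1.54 Å at the transition state. The forecast of 1.95 Å for C1-O5 came out 0.41 Å too long. Set side by side, C1-O5 at the transition state, 1.54 Å, is shorter than C6-O9, 2.37 Å.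

B: What about the bond that is being made?

A: For that one the structures show C6-O5 at 2.13 Å at the transition state, then C6-O5 at 1.41 Å at the product end of the path.

B: What do the bond orders add to those distances?

A: By bond order is meant the Wiberg bond order in the IAO basis, by charge the IAO charge, at B3LYP-D3(BJ)/def2-SVP. The saddle point has C6-O5 with a bond order of 0.33 at the transition state and C6-O9 with a bond order of 0.25. Beside them stand C1-O5 with a bond order of 0.73 and C1-O9 with a bond order of 1.32.

B: Does charge move on the oxygens?

A: On the bridging oxygen the calculation has a charge of -0.40 e on O9 at the reactant end of the path and a charge of -0.63 e on O9 at the transition state. The migrating oxygen carries a charge of -0.53 e on O5 at the reactant end of the path and a charge of -0.52 e on O5 at the transition state.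

B: How far has each bond come?

A: On the forming side, C6-O5 stands at 34% of its change in bond order. On the breaking side, C6-O9 stands at 73% of its change in bond order, while C1-O5 stands at 25% of its change in bond order. Along the reaction coordinate, along the path C6-O9 changes before C1-O5, and along the path C6-O5 lags behind C6-O9.

B: Where does that put the saddle point?

A: The three forming and breaking bonds have made 44% of their change in bond order on average at the transition state. The blind forecast that the transition state would be central holds: the saddle point is central.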